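`[H]/N=C(\N)[NH:5][O:2][CH:3](C)C`

Which of C3-N5 and C3-O2 has to be made, and which has to be broken, in `[H]/N=C(\N)[NH:5][O:2][CH:3](C)C>>[H]/N=C(\N)[N@@H+:5]([O-:2])[CH:3](C)C`? A class here gathers steps in which the same bonds change; in this step a carbon-nitrogen bond forms and a carbon-oxygen bond breaks; its fellow members are steps that start from one molecule, from two public data sets, recomputed here. In the steps of one class the same bonds change and the same ones share an atom; the members have at most 10 non-hydrogen atoms.

What is the starting molecule? One carbon carries three nitrogens: an imine nitrogen with its hydrogen, an amino group, and N5. N5 bears one hydrogen and is bonded to O2. O2 is bonded in turn to C3, the methine carbon of an isopropyl group, which bears two methyl groups. O2 stands between N5 and C3, and no atom of this molecule has a formal charge.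

Where do the two changing bonds meet? Both run to C3: C3-O2 breaks and C3-N5 forms. C3 exchanges one partner for another, and these two partners, O2 and N5, are neighbours in the reactant.

What is new in the product? C3-N5 is the new bond. N5 now bears C3 beside O2, its hydrogen and the carbon of the three nitrogens; it carries a formal positive charge and is drawn with a defined configuration. O2 now bears N5 alone and carries a formal negative charge.

The two barriers are taken from the minimum at the reactant end of the path; one level serves throughout, B3LYP-D3(BJ)/def2-SVP in the gas phase, for geometries and harmonic frequencies too; in this class one molecule passes through the saddle point. No vibration is ever at rest; what all of them keep at absolute zero is the zero-point energy, and its change enters the barrier. This step's barrier: 69.1 kcal/mol in electronic energy, 67.1 kcal/mol with zero-point energy; the correction is -2.0 kcal/mol. 111 steps counted for the class: a median correction of -1.9 kcal/mol, four in five between -2.2 kcal/mol and -1.4 kcal/mol; this step's correction lies inside that range. With 1.9 kcal/mol taken off, the electronic barrier met the barrier with zero-point energy within 0.5 kcal/mol in at least four of five counted steps; the same serves for a further step of the class. Here: 67.2 kcal/mol with the median correction, 67.1 kcal/mol by the calculation: 0.1 kcal/mol apart, inside the margin.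

How often such an estimate holds was counted on some computed cases of the class; for further cases it may hold less often.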